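In `C[C:4](C)=[C:1]=O.C[Si](C)(C)[C:7]#[CH:3]>>C[Si](C)(C)[C:7]1=[CH:3][C:4](C)(C)[C:1]1=O`, C4 carries two methyl groups and is doubly bonded to C1, which also bears the oxygen, while C7 of the alkyne carries the trimethylsilyl group and its partner C3 carries a hydrogen. The product `C[C:4]1(C)[CH:3]=[C:7]([Si](C)(C)C)[C:1]1=O` holds a four-membered ring. The new bonds are C4-C3 and C1-C7. The second member keeps the ketene `CC(C)=C=O` and takes the alkyne `[CH:3]#[C:7]C(F)F`, with a difluoromethyl group in place of the trimethylsilyl group, and it gives `C[C:4]1(C)[CH:3]=[C:7](C(F)F)[C:1]1=O`. The one change therefore sits on C7, an atom that gains a bond, and next to C3, an atom that gains a bond as well.

The forecaster reasoned that the barrier would hang chiefly on how well the alkyne would attack C1 and how well the group on C7 would tolerate electron deficiency at C3. The forecaster expected the trimethylsilyl group to raise the filled pi orbital of the alkyne and to relieve the deficiency at C3 through its carbon-silicon bond. The difluoromethyl group should pull electron density from C7 and C3 and should lower that orbital. The forecaster thought the size of the silyl group would temper the gap somewhat. The forecaster concluded that the trimethylsilyl alkyne would have the lower barrier and guessed a size for the gap between the two members.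

Unless something else is named, an energy here is an electronic energy at ωB97M-V/def2-TZVP on geometries from B3LYP-D3(BJ)/def2-SVP in the gas phase, and a barrier is counted from the separated molecules. The blind forecast that the trimethylsilyl member would have the lower barrier holds: the barrier in electronic energy above the separated molecules at ωB97M-V/def2-TZVP//B3LYP-D3(BJ)/def2-SVP in the gas phase for the trimethylsilyl member, 27.8 kcal/mol, is lower than that for the difluoromethyl member, 29.0 kcal/mol. For the two barriers side by side, the barrier in electronic energy above the separated molecules at ωB97M-V/def2-TZVP//B3LYP-D3(BJ)/def2-SVP in the gas phase of the trimethylsilyl member lies 1.2 kcal/mol below that of the difluoromethyl member. The blind forecast of 3.0 kcal/mol for the gap by which the trimethylsilyl member would lie below the other, both barriers taken in electronic energy above the separated molecules at ωB97M-V/def2-TZVP//B3LYP-D3(BJ)/def2-SVP in the gas phase, came out 1.8 kcal/mol too large, which counts as a hit.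

The transition states come next, one forming bond at a time. Bond orders are Wiberg bond orders in the IAO basis, at B3LYP-D3(BJ)/def2-SVP. At the atom that carries the changed group, the share of its change in bond order that C1-C7 has made at the transition state of the trimethylsilyl member, 64%, is larger than that at the transition state of the difluoromethyl member, 55%. At the other end of the alkyne, the share of its change in bond order that C4-C3 has made at the transition state of the trimethylsilyl member, 25%, is larger than that at the transition state of the difluoromethyl member, 19%. Over the pair of forming bonds, the mean share of their change in bond order that the two forming bonds have made at the transition state of the trimethylsilyl member, 45%, is larger than that at the transition state of the difluoromethyl member, 37%. Within each member, C1-C7 is further along than C4-C3 at the transition state of the trimethylsilyl member, and C1-C7 is further along than C4-C3 at the transition state of the difluoromethyl member. For the evenness of the bond changes, the two members show a synchronicity of 0.57 at the transition state of the trimethylsilyl member and a synchronicity of 0.52 at the transition state of the difluoromethyl member. On the path, the transition state of the trimethylsilyl member is central, and the transition state of the difluoromethyl member is early. Where the step ends, the reaction energy in electronic energy between the separate, relaxed molecules of the two sides at ωB97M-V/def2-TZVP//B3LYP-D3(BJ)/def2-SVP in the gas phase for the difluoromethyl member, -46.5 kcal/mol, is lower than that for the trimethylsilyl member, -36.9 kcal/mol. The method behind the geometries gives barriers of its own: the barrier in electronic energy above the separated molecules at B3LYP-D3(BJ)/def2-SVP in the gas phase for the difluoromethyl member, 21.1 kcal/mol, and that for the trimethylsilyl member, 20.8 kcal/mol, are about the same.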